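`[BH3-:8][NH3+:5].C[N:6]=[CH2:7]`

Groups at the reacting atoms first: B8 carries three hydrogens and a formal minus charge, N5 carries three hydrogens and a formal plus charge, and the two are bonded to each other; in the other molecule, N6 carries a methyl group, C7 carries two hydrogens, and a double bond joins C7-N6: `[BH3-:8][NH3+:5].C[N:6]=[CH2:7]>>[BH2:8][NH2:5].C[NH:6][CH3:7]`. The step drawn here, read from left to right, is a transfer of two hydrogens from an amine borane to an imine. H8 passes from B8 to C7: B8-H8 breaks and H8-C7 forms. H5 passes from N5 to N6: H5-N5 breaks and H5-N6 forms. C7-N6 drops to a single bond. C7 now has three hydrogens and is a methyl group, which makes `C[NH:6][CH3:7]` dimethylamine, with the former H5 on N6. In the other product, `[BH2:8][NH2:5]`, B8 and N5 each carry two hydrogens and neither has a formal charge as drawn. The zero of every barrier is the separated molecules; every structure stays as optimised in the gas phase; a solvent model changes the energy alone; barriers are told in electronic energy, at B3LYP-D3(BJ)/def2-SVP. The barrier of this step is 4.1 kcal/mol in the gas phase, 13.7 kcal/mol in a conductor-like polarizable continuum model of acetonitrile; the shift with the change of medium is +9.6 kcal/mol. In the class as counted, 117 steps, the median of the shifts is +9.4 kcal/mol, and +6.9 kcal/mol to +11.1 kcal/mol is the span of eight in ten; this step is one of the counted; it lies within that span. Where a further step of this class comes in, the barrier in the gas phase plus 9.4 kcal/mol serves as the estimate of the one in the conductor-like model of acetonitrile, the margin being 2.5 kcal/mol (so far does the span reach from its median); the margin takes up the spread of the shift: how near a continuum model comes to a real solvent is another matter. With this step's own numbers the rule reads 4.1 kcal/mol plus 9.4 kcal/mol, or 13.5 kcal/mol, while the conductor-like model of acetonitrile gives 13.7 kcal/mol; the two lie 0.2 kcal/mol apart, inside the margin; the barrier in the gas phase, left as it is, lies 9.6 kcal/mol from the value computed in the conductor-like model of acetonitrile. On the same geometries the more reliable ωB97M-V/def2-TZVP gives this step a gas-phase barrier of 12.2 kcal/mol.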